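The bonds to be made in `C[C:9](=[O:6])[CH:3]=[C:1]=[O:7].[CH:4]#[CH:2]>>C[c:9]1[o:6][cH:4][cH:2][c:1](=[O:7])[cH:3]1` are O6-C4 and C1-C2, and no pair of bonded atoms comes apart outright. As drawn, from left to right, this step is a [4+2] cycloaddition of an alpha-oxoketene with an alkyne to a 4H-pyran-4-one. In the alpha-oxoketene `C[C:9](=[O:6])[CH:3]=[C:1]=[O:7]`, C1 is the ketene carbon, doubly bonded to O7 and to C3; C3 carries one hydrogen and is joined to C9, which bears the methyl group and a double bond to O6. The alkyne `[CH:4]#[CH:2]` has one hydrogen on each of C4 and C2. The two new bonds close a six-membered ring of O6, C9, C3, C1, C2 and C4. O6-C9 drops to a single bond, C3-C1 drops to a single bond, C9-C3 rises to a double bond, and C4-C2 drops from a triple to a double bond. In the product, O7 stands outside the ring on C1. Barriers are heights above the separated molecules; every structure stays as optimised in the gas phase; a solvent model changes the energy alone; barriers are told in electronic energy, at B3LYP-D3(BJ)/def2-SVP. This step has a barrier of 14.6 kcal/mol in the gas phase and one of 18.0 kcal/mol in a conductor-like polarizable continuum model of acetonitrile, and the shift is +3.4 kcal/mol. Taking the 277 counted steps of the class together, the median shift of the barrier is +2.6 kcal/mol; eight of ten lie between +1.4 kcal/mol and +3.3 kcal/mol; this step, itself counted, lies above that span. As for a further step of this class, the barrier in the gas phase plus 2.6 kcal/mol serves as the estimate of the one in the conductor-like model of acetonitrile, plus or minus 1.2 kcal/mol (so far does the span reach from its median); what the margin covers is the shift's spread among the counted steps, not a model's error. For the step at hand, 14.6 kcal/mol plus 2.6 kcal/mol gives 17.2 kcal/mol, beside 18.0 kcal/mol computed in the conductor-like model of acetonitrile; the two lie 0.8 kcal/mol apart, inside the margin; the barrier in the gas phase, left as it is, lies 3.4 kcal/mol from the value computed in the conductor-like model of acetonitrile; the margin goes by the span's longer side, so a step past the end that lies nearer the median may still be inside it. B3LYP-D3(BJ)/def2-SVP puts this step's gas-phase barrier too low: on the same geometries ωB97M-V/def2-TZVP gives 22.8 kcal/mol.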